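Exam question: for the step `C[CH:8]=[N+:3]=[N-:6].CCO[C:2]#[CH:7]>>CCO[C:2]1=[CH:7][C@@H:8](C)[N:3]=[N:6]1`, how high is the barrier at each of six levels of theory, when all of them use the structures optimised at one level?

Two bonds have to be made, C8-C7 and N6-C2. C8-N3 drops to a single bond, and C7-C2 drops to a double bond. Between N3 and N6 the drawing has a double bond on both sides. C8 carries the methyl group and one hydrogen, C2 carries the ethoxy group, and C7 carries one hydrogen. In the reactant N3 bears the positive formal charge and N6 the negative one. In the drawn product C2, C7, C8, N3 and N6 make up a ring of five atoms, with double bonds between C2 and C7 and between N3 and N6.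

As drawn, from left to right, this step is a 1,3-dipolar cycloaddition of a diazo compound to an alkyne.

The saddle point of this step, where the reacting atoms form a ring of five atoms, and the minima on both sides were optimised at B3LYP-D3(BJ)/def2-SVP. Each of the five other levels is a single point on those same structures. What does going to each of them do to the barrier? How high is the barrier at each level? And what reaction energy belongs to each?

The level is B3LYP-D3(BJ)/def2-SVP in the gas phase, the energies are given in electronic energy and a barrier is counted from the separated molecules, unless something else is named.

The first single point swaps the basis set: from B3LYP-D3(BJ)/def2-SVP to B3LYP-D3(BJ)/6-31G(d)//B3LYP-D3(BJ)/def2-SVP the barrier, counted from the separated molecules, falls by 1.1 kcal/mol; both barriers are in electronic energy in the gas phase. Next stands a different functional with a different basis set: from B3LYP-D3(BJ)/def2-SVP to M06-2X/6-311+G(d,p)//B3LYP-D3(BJ)/def2-SVP the barrier, counted from the separated molecules, rises by 3.5 kcal/mol; both barriers are in electronic energy in the gas phase. Another pair of functional and basis set comes after it: from B3LYP-D3(BJ)/def2-SVP to ωB97M-V/def2-TZVP//B3LYP-D3(BJ)/def2-SVP the barrier, counted from the separated molecules, rises by 3.8 kcal/mol; both barriers are in electronic energy in the gas phase. The remaining two levels share a functional and differ in basis set. For the one, from B3LYP-D3(BJ)/def2-SVP to ωB97X-D/def2-SVP//B3LYP-D3(BJ)/def2-SVP the barrier, counted from the separated molecules, rises by 3.3 kcal/mol; both barriers are in electronic energy in the gas phase. For the other, from B3LYP-D3(BJ)/def2-SVP to ωB97X-D/def2-TZVP//B3LYP-D3(BJ)/def2-SVP the barrier, counted from the separated molecules, rises by 5.8 kcal/mol; both barriers are in electronic energy in the gas phase.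

As for the height of the barrier itself, with the saddle point and the minima on both sides kept as optimised at B3LYP-D3(BJ)/def2-SVP, the barrier in electronic energy above the separated molecules in the gas phase comes to 11.5 kcal/mol at B3LYP-D3(BJ)/def2-SVP, 10.4 kcal/mol at B3LYP-D3(BJ)/6-31G(d), 15.0 kcal/mol at M06-2X/6-311+G(d,p), 15.3 kcal/mol at ωB97M-V/def2-TZVP, 14.8 kcal/mol at ωB97X-D/def2-SVP and 17.3 kcal/mol at ωB97X-D/def2-TZVP.

Now the reaction energies, starting from the geometry's own level. The step has a -65.3 kcal/mol reaction energy between the separate, relaxed molecules of the two sides, in electronic energy at B3LYP-D3(BJ)/def2-SVP in the gas phase. Next in the same order come a -69.4 kcal/mol reaction energy between the separate, relaxed molecules of the two sides, in electronic energy at B3LYP-D3(BJ)/6-31G(d)//B3LYP-D3(BJ)/def2-SVP in the gas phase and a -64.9 kcal/mol reaction energy between the separate, relaxed molecules of the two sides, in electronic energy at M06-2X/6-311+G(d,p)//B3LYP-D3(BJ)/def2-SVP in the gas phase. After those stand a -67.9 kcal/mol reaction energy between the separate, relaxed molecules of the two sides, in electronic energy at ωB97M-V/def2-TZVP//B3LYP-D3(BJ)/def2-SVP in the gas phase and a -71.0 kcal/mol reaction energy between the separate, relaxed molecules of the two sides, in electronic energy at ωB97X-D/def2-SVP//B3LYP-D3(BJ)/def2-SVP in the gas phase. The series closes with a -66.1 kcal/mol reaction energy between the separate, relaxed molecules of the two sides, in electronic energy at ωB97X-D/def2-TZVP//B3LYP-D3(BJ)/def2-SVP in the gas phase.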